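Two bonds have to be made in `CC(C)[N:8]=[N+:3]=[N-:7].C[C:9]#[C:2]Br>>CC(C)[n:8]1[n:3][n:7][c:9](C)[c:2]1Br`, N8-C2 and N7-C9, and you have no bond to break outright. As drawn, from left to right, this step is a 1,3-dipolar cycloaddition of an azide to an alkyne.

What are the two molecules in front of you? One of them, `CC(C)[N:8]=[N+:3]=[N-:7]`, is isopropyl azide: a chain of three nitrogens, N8, N3 and N7, drawn with the double bonds N8-N3 and N3-N7. The formal plus charge stands on the middle atom N3, the formal minus charge on the end atom N7. The other end, N8, carries the isopropyl group. The partner, `C[C:9]#[C:2]Br`, is bromopropyne, and its reacting unit is the triple bond C2-C9. What sits on those two carbons? C2 bears the bromine atom, C9 bears the methyl group, and neither carries a hydrogen.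

Now pair the ends. Which nitrogen meets which carbon? As drawn, N8, the nitrogen with the isopropyl group, bonds to C2, the carbon with the bromine. N7, the end with the minus charge, bonds to C9, the carbon with the methyl group. At the saddle point the reacting atoms form a ring of five atoms: N8, N3, N7, C9 and C2. The links N8-N3, N3-N7 and C2-C9 all remain between their atoms, yet the azide's double bonds and the alkyne's triple bond are gone from the drawing of the product.

That product, `CC(C)[n:8]1[n:3][n:7][c:9](C)[c:2]1Br`, is a triazole: a new five-membered ring in which N8 bears the isopropyl group, C2 the bromine and C9 the methyl group, and neither formal charge remains.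

Geometries from B3LYP-D3(BJ)/def2-SVP; on them electronic energies in the gas phase, barriers from the separated molecules. At B3LYP-D3(BJ)/def2-SVP this step's barrier is 14.4 kcal/mol, at B3LYP-D3(BJ)/def2-TZVP 18.1 kcal/mol: a move by +3.7 kcal/mol. Of its class 131 steps are computed alike: for them that move has a median of +3.6 kcal/mol, and eight of ten lie between +3.0 kcal/mol and +4.9 kcal/mol: this step lies inside that span. For a next step of this class computed alike: add the class's median to the barrier at B3LYP-D3(BJ)/def2-SVP and allow for 1.3 kcal/mol: in eight of ten or more of these steps the sum lay that near the barrier at B3LYP-D3(BJ)/def2-TZVP. On this step itself 14.4 kcal/mol with the median added gives 18.0 kcal/mol, 0.1 kcal/mol from the 18.1 kcal/mol at B3LYP-D3(BJ)/def2-TZVP: within that allowance; without the median added the miss is 3.7 kcal/mol; this step is itself among the 131 steps counted.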